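`[CH2:1]=[CH:8][CH:6]=[CH2:7].C/[CH:2]=[CH:5]/[N+](=O)[O-]`

Question: what does a methyl group on C7 of the diene do to the barrier and to the transition state of the cycloaddition with the nitroalkene?

Start from the drawn structures. In the hydrogen member, `[CH2:1]=[CH:8][CH:6]=[CH2:7].C/[CH:2]=[CH:5]/[N+](=O)[O-]>>C[C@@H:2]1[CH2:1][CH:8]=[CH:6][CH2:7][C@H:5]1[N+](=O)[O-]`, the diene `[CH2:1]=[CH:8][CH:6]=[CH2:7]` has two methylene ends, C1 and C7. The partner `C/[CH:2]=[CH:5]/[N+](=O)[O-]` carries a methyl group on C2 and the nitro group on C5. The new bonds are C1-C2 and C7-C5, and a cyclohexene ring results. In the methyl member, `C/[CH:7]=[CH:6]/[CH:8]=[CH2:1].C/[CH:2]=[CH:5]/[N+](=O)[O-]>>C[C@@H:7]1[CH:6]=[CH:8][CH2:1][C@H:2](C)[C@H:5]1[N+](=O)[O-]`, the diene is `[CH2:1]=[CH:8]/[CH:6]=[CH:7]/C`, and nothing else is altered. The added methyl group sits directly on C7, an atom that gains a bond, and its bonding partner C5 bears the nitro group. In both members the reacting atoms form a ring of six atoms at an exo transition state.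

The forecaster reasoned that the methyl group would push up the filled frontier orbital of the diene and enlarge its weight at C1. It reasoned that C1 would then attack C2 with a stronger orbital interaction. It expected some cost from joining two substituted carbons at C7-C5, but it thought that this bond would still be long at the saddle point. On balance the forecaster expected the methyl member to have the lower barrier by a small, clear amount.

For the convention, energies are given in electronic energy at ωB97M-V/def2-TZVP//B3LYP-D3(BJ)/def2-SVP in the gas phase, unless something else is named, and a barrier is counted from the separated molecules. On the order of the two barriers, the blind forecast that the methyl member would have the lower barrier holds: the barrier in electronic energy above the separated molecules at ωB97M-V/def2-TZVP//B3LYP-D3(BJ)/def2-SVP in the gas phase for the hydrogen member, 17.6 kcal/mol, is higher than that for the methyl member, 15.7 kcal/mol. The blind forecast of 1.5 kcal/mol for the gap by which the methyl member would lie below the other, both barriers taken in electronic energy above the separated molecules at ωB97M-V/def2-TZVP//B3LYP-D3(BJ)/def2-SVP in the gas phase, came out 0.4 kcal/mol too small, which counts as a hit. Going from one member to the other, the barrier in electronic energy above the separated molecules at ωB97M-V/def2-TZVP//B3LYP-D3(BJ)/def2-SVP in the gas phase of the methyl member lies 1.9 kcal/mol below that of the hydrogen member.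

Now the transition states. Here bond orders are Wiberg bond orders in the IAO basis and charges are IAO charges, at B3LYP-D3(BJ)/def2-SVP. The change was made at C7, and the charge on that atom is the natural place to begin: the charge on C7 at the transition state of the methyl member, -0.06 e, is more positive than that at the transition state of the hydrogen member, -0.24 e. The next thing to ask about is the pair of new bonds, one of which ends at C7. In the calculation, at the transition state of the methyl member, C1-C2 is further along than C7-C5. As to how evenly all six bonds change, the synchronicity at the transition state of the hydrogen member, 0.80, is larger than that at the transition state of the methyl member, 0.69. For the remaining reacting atoms, the two members are about the same in the mean share of their change in bond order that the two forming bonds have made, the charge on C1, the charge on C2 and the charge on C5, all at the transition state. On the position along the path, the transition state is early in both members. Where the step ends is the next point: the reaction energy in electronic energy between the separate, relaxed molecules of the two sides at ωB97M-V/def2-TZVP//B3LYP-D3(BJ)/def2-SVP in the gas phase for the hydrogen member, -49.2 kcal/mol, and that for the methyl member, -48.3 kcal/mol, are about the same. At the level of the geometries themselves, the barrier in electronic energy above the separated molecules at B3LYP-D3(BJ)/def2-SVP in the gas phase for the hydrogen member, 10.9 kcal/mol, is higher than that for the methyl member, 7.9 kcal/mol.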